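Question: follow the addition of `[O-][N+]#CC1CC1` to `CO/C=C/C#N` along its computed path and say where the transition state lies and how high the barrier is.

Answer. Begin at the reactant end, with all bonds as drawn. The whole change is `C1CC1[C:5]#[N+:9][O-:7].CO/[CH:4]=[CH:6]/C#N>>CO[C@H:4]1[O:7][N:9]=[C:5](C2CC2)[C@@H:6]1C#N`. In the nitrile oxide `C1CC1[C:5]#[N+:9][O-:7]` three atoms stand in a row: the carbon C5, which bears the cyclopropyl ring, the nitrogen N9 with its formal positive charge, and the oxygen O7 with its formal negative charge. In the alkene `CO/[CH:4]=[CH:6]/C#N` the carbon C4 bears the methoxy group and the carbon C6 bears the cyano group, and the two substituents stand trans across the double bond. The product `CO[C@H:4]1[O:7][N:9]=[C:5](C2CC2)[C@@H:6]1C#N` holds a new ring of five atoms made of C4, O7, N9, C5 and C6.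

Comparing the drawings gives the list of changes. C5-C6 forms and O7-C4 forms. The triple bond C5-N9 drops to a double bond. C6-C4 drops to a single bond. The cyclopropyl, methoxy and cyano groups keep all their bonds, and C4 and C6 become stereocentres. At the transition state the reacting atoms form a ring of five atoms.

Three things are open. Does the path pass through an intermediate, or does it run through in a single sweep? Where on the path is the top? How high is it?

Two conventions are needed for what comes next. On energies, unless something else is named, an energy here is an electronic energy at B3LYP-D3(BJ)/def2-SVP in the gas phase, and a barrier is counted from the complex of the two partners. On bonding, the bond orders are of Wiberg's kind, in the IAO basis.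

As to the course of the path, the path runs in one stage.

Now walk along it, watching the two gaps across which the new ring closes: carbon to carbon on the cyano side, oxygen to carbon on the methoxy side. On the climb, at 26% of the stretch of the path in which the bonds change the electronic energy at B3LYP-D3(BJ)/def2-SVP in the gas phase is 16.4 kcal/mol above the complex of the two partners, with C5-C6 at 2.28 Å (bond order 0.21), O7-C4 at 2.33 Å (0.18).

Where is the summit relative to this point? In the calculation the transition state comes at 32% of the stretch of the path in which the bonds change. Judged by how far the bond changes have come, the transition state is early.

The height of the summit is the second answer asked for. The path's own level gives a barrier in electronic energy above the complex of the two partners at B3LYP-D3(BJ)/def2-SVP in the gas phase that comes to 16.9 kcal/mol. A single-point energy on the same geometries yields a barrier in electronic energy above the complex of the two partners at ωB97M-V/def2-TZVP//B3LYP-D3(BJ)/def2-SVP in the gas phase that comes to 18.3 kcal/mol.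

How far along the path does each new bond reach the midpoint of its change? For the carbon-carbon bond, C5-C6 is half changed at 45% of the stretch of the path in which the bonds change. For the oxygen-carbon bond, O7-C4 is half changed at 57% of that stretch.

What remains is the product end. The things to look at there are the same two distances, now inside a closed ring, and the energy relative to the starting complex. Close to the end of the stretch, at 97% of the stretch of the path in which the bonds change the electronic energy at B3LYP-D3(BJ)/def2-SVP in the gas phase is 22.4 kcal/mol below the complex of the two partners, with C5-C6 at 1.56 Å (bond order 0.92), O7-C4 at 1.57 Å (0.82).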